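`CCO[C:6](/[CH:4]=[CH:5]\[CH:1]=[CH:8]\C)=[C:3]=O`

The bonds at issue, C3-C8, C6-C4, C5-C1, C3-C6, C4-C5 and C1-C8, are read off the reaction as drawn: `CCO[C:6](/[CH:4]=[CH:5]\[CH:1]=[CH:8]\C)=[C:3]=O>>CCO[C:6]1=[CH:4][CH:5]=[CH:1][C@H:8](C)[C:3]1=O`. As drawn, from left to right, this step is a six-electron ring closure of a dienylketene to a cyclohexa-2,4-dienone. On the left stands one open-chain molecule with the ketene unit at one end, where C6 is doubly bonded to C3 and C3 is doubly bonded to oxygen. From C6 the chain runs through C4, C5 and C1 to C8, with double bonds at C4-C5 and C1-C8; C4-C5 is drawn cis and C1-C8 trans. On the right stands again one molecule, built on a six-membered ring of carbon atoms. The new bond is C3-C8, which closes that ring by joining the central carbon of the ketene to the other end of the chain. No connection between two atoms is lost; the double bonds change places. C3-C6 drops to a single bond. C4-C5 drops to a single bond, and C1-C8 drops to a single bond. C6-C4 rises to a double bond, and C5-C1 rises to a double bond. C3 becomes a ring carbonyl carbon. C6 bears an ethoxy group, and C8 bears a methyl group. C8 carries one hydrogen and is drawn in the product as a stereocentre of one defined configuration. The two reaction energies told here are taken between the reactant and the product, each at its lowest located minimum, as the product side's energy less the reactant side's; throughout this class one molecule becomes another; everything here is at B3LYP-D3(BJ)/def2-SVP in the gas phase, the geometries and harmonic frequencies too; each species counts as an ideal gas at 1 atm, 298.15 K. In electronic energy the reaction energy is -35.8 kcal/mol, in free energy -30.6 kcal/mol: this step's correction comes to +5.2 kcal/mol. Zero-point energy and thermal enthalpy give +1.2 kcal/mol of the correction, the entropy term +4.0 kcal/mol. Taking every class together, over 14,077 computed steps in which one molecule becomes another, none larger than 26 non-hydrogen atoms, the median of the corrections is 0.0 kcal/mol and four in five fall between -1.7 kcal/mol and +2.8 kcal/mol; for a step whose class is not counted, that gives: the electronic reaction energy as it stands, margin 2.8 kcal/mol. Within the class, over 127 counted steps, the correction has its median at +3.4 kcal/mol; +2.6 kcal/mol to +4.3 kcal/mol holds four of five; this step's own correction lies over that range. The finer rule puts the reaction energy in free energy of a further step of the class at its electronic reaction energy plus 3.4 kcal/mol, margin 0.9 kcal/mol, that range's farthest reach from its median; a margin here is on the correction alone, not on the reaction energy's own accuracy. Here the rule by the count of molecules leaves -35.8 kcal/mol as it stands, and the calculation gives -30.6 kcal/mol: a gap of 5.2 kcal/mol, outside that rule's margin of 2.8 kcal/mol. The class's rule on this step: -35.8 kcal/mol plus 3.4 kcal/mol gives -32.4 kcal/mol, 1.8 kcal/mol from the computed -30.6 kcal/mol, outside the class's margin of 0.9 kcal/mol; on this step the class's rule is the closer of the two.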